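`C[Si:5](C)(C)[C:2](CC#N)=[O:6]`

Three methyl groups sit on the silicon atom Si5, and the fourth bond of Si5 goes to C2, the carbonyl carbon. C2 also carries the doubly bonded oxygen O6 and a cyanomethyl group, whose methylene carbon is joined to C2 on one side and to the cyano group on the other. The reaction as drawn is `C[Si:5](C)(C)[C:2](CC#N)=[O:6]>>C[Si:5](C)(C)[O:6][C:2]CC#N`. The step drawn here, read from left to right, is a 1,2-shift of silicon from carbon to oxygen in an acylsilane. The reactant `C[Si:5](C)(C)[C:2](=[O:6])CC#N` is a neutral open chain, with no ring and no formal charge on any atom. Each side of the arrow holds one molecule, and both sides hold the same atoms. In the reactant, Si5 and O6 each have a bond to C2 and none to each other. Three bonds change, all of them among Si5, C2 and O6. Si5-C2 breaks. Si5-O6 forms. C2-O6 drops to a single bond. Outside these three atoms the drawing stays as it was: the methyl groups remain on silicon, and the methylene carbon remains on C2 with its two hydrogens and its cyano group. What is new in `C[Si:5](C)(C)[O:6][C:2]CC#N` is the Si5-O6 bond: O6 now bears Si5 and C2, and silicon again has four neighbours, with O6 in the place of C2. C2 now bears O6 and the methylene carbon, with two bonds, no hydrogen and no formal charge, a carbene carbon as drawn. Gas phase, electronic energies, barriers from the reactant at its lowest located minimum; the geometries come from B3LYP-D3(BJ)/def2-SVP. -2.9 kcal/mol: by so much this step's barrier moves from B3LYP-D3(BJ)/def2-SVP, 39.9 kcal/mol, to B3LYP-D3(BJ)/def2-TZVP, 37.0 kcal/mol. Eight of ten of the 77 steps of its class computed alike show a move between -4.1 kcal/mol and -3.2 kcal/mol, with a median of -3.6 kcal/mol: this step lies over the upper end of that span. In eight of ten or more of these steps the class's median, added to the barrier at B3LYP-D3(BJ)/def2-SVP, gave the barrier at B3LYP-D3(BJ)/def2-TZVP to within 0.5 kcal/mol: on a next step of the class computed alike allow for that much. On this step itself 39.9 kcal/mol with the median added gives 36.3 kcal/mol, 0.7 kcal/mol from the 37.0 kcal/mol at B3LYP-D3(BJ)/def2-TZVP: outside that allowance; with nothing added the two barriers lie 2.9 kcal/mol apart; this step is itself among the 77 steps counted.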